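`C=C/[CH:2]=[N+:1](/C)[O-:6].N#C[C:4]#[C:3]C#N>>C=C[C@@H:2]1[N:1](C)[O:6][C:3](C#N)=[C:4]1C#N`

`C/[N+:1]([O-:6])=[CH:2]/C#N.N#C[C:4]#[C:3]C#N>>C[N:1]1[O:6][C:3](C#N)=[C:4](C#N)[C@H:2]1C#N`

Read from left to right, both reactions drawn here are of one class: each is a 1,3-dipolar cycloaddition of a nitrone to an alkyne.

The single change between the two structures lies on C2 of the nitrone: the vinyl member carries a vinyl group there, and the cyano member a cyano group. C2 gains a bond in the reaction, and the varied group therefore sits directly on a reacting atom. The rest of the nitrone is common to both members: a C2-N1 double bond, a hydrogen on C2, a methyl group on N1, the formal positive charge on N1 and the formal negative charge on O6. The partner in both is the same alkyne, with a C4-C3 triple bond and a cyano group on each of these two carbons. Two bonds form: C2-C4 joins the carbon end of the nitrone to one alkyne carbon, and O6-C3 joins its oxygen end to the other. No bond breaks as drawn; C2-N1 drops to a single bond and C4-C3 drops to a double bond. Each product is a neutral five-membered ring of N1, O6, C3, C4 and C2. It bears the methyl group on N1, a cyano group on each of C3 and C4, and on C2 the hydrogen and the varied group.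

Both kinds of energy rest on the geometries computed at B3LYP-D3(BJ)/def2-SVP, and the harmonic frequencies are computed there too; at 1.0 kcal/mol or less a gap counts as too close to call; both members' barriers are counted from the separated molecules; every barrier below is computed at B3LYP-D3(BJ)/def2-SVP in the gas phase; for the free energies every molecule counts as an ideal gas at 1 atm and 298.15 K; two freely moving molecules have become one body at the saddle point, which trades translation and rotation for vibration, and the free energy counts this trade where the electronic energy does not.

In electronic energy, the vinyl member has a barrier of 3.0 kcal/mol and the cyano member one of 8.7 kcal/mol: the two lie 5.7 kcal/mol apart, and the vinyl member has the lower barrier.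

The barriers in free energy are 14.6 kcal/mol for the vinyl member and 20.2 kcal/mol for the cyano member; the vinyl member's is the lower by 5.6 kcal/mol.

Going from electronic energy to free energy, the barrier of the vinyl member moves by +11.6 kcal/mol, that of the cyano member by +11.5 kcal/mol: the gap (the cyano member's barrier less the vinyl member's) goes from +5.7 kcal/mol to +5.6 kcal/mol and so moves by 0.1 kcal/mol.

Across 264 counted pairs of 272 reactions in this class, 13.4 kcal/mol is the median size of a barrier's move and 0.5 kcal/mol that of a gap's; eight of ten gaps move by 0.9 kcal/mol or less; counted over the 181 pairs whose gap is called in electronic energy: the same order in free energy in 162, the other order in none, too close to call in 19; the count holds this pair too.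

For a further pair of this class, what the gap is in electronic energy serves as the estimate in free energy, and 0.9 kcal/mol is what eight of ten keep within; a barrier by itself moves by 13.4 kcal/mol in the median, at least twice as far as a gap (0.5 kcal/mol); the 0.9 kcal/mol comes from the spread of the gaps' moves and holds nothing of the error of the harmonic treatment.

The gap of this pair moves by 0.1 kcal/mol, which lies within the 0.9 kcal/mol of eight in ten; the order of the two holds, with the vinyl member the lower in electronic energy as in free energy.

How often such an estimate holds was counted on some computed cases of the class; for further cases it may hold less often.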